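`FC(F)(F)/[CH:1]=[CH:4]/[CH:6]=[CH2:3].Fc1c(F)c(F)c(C[CH:8]=[O:5])c(F)c1F`

Look at the ring of six atoms in which the bonds change: C1, C4, C6, C3, O5 and C8. You meet them in this reaction: `FC(F)(F)/[CH:1]=[CH:4]/[CH:6]=[CH2:3].Fc1c(F)c(F)c(C[CH:8]=[O:5])c(F)c1F>>Fc1c(F)c(F)c(C[C@@H:8]2[C@H:1](C(F)(F)F)[CH:4]=[CH:6][CH2:3][O:5]2)c(F)c1F`. The step drawn here, read from left to right, is a hetero-Diels-Alder reaction of a diene with a heterodienophile.

Walk round the ring with me. C1 carries the trifluoromethyl group and is joined to C4 by a double bond. C6 is joined by a double bond to C3, the methylene end. On the other molecule, C8 is the aldehyde carbon, doubly bonded to O5, and it carries a methylene group with the pentafluorophenyl ring. What has to happen? C1-C8 forms and C3-O5 forms, which closes a ring of six atoms holding one oxygen. C8-O5 drops to a single bond, C1-C4 and C6-C3 drop to single bonds, and C4-C6 rises to a double bond. The transition state is endo.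

Now to today's question: how high is the barrier? From where do you count it? Does the number move when the method moves?

Let us fix the terms. The setting, unless another is named: electronic energy, ωB97M-V/def2-TZVP//B3LYP-D3(BJ)/def2-SVP, the gas phase, with a barrier measured from the separated molecules. What do you get? The calculation gives the step a barrier of 23.2 kcal/mol at ωB97M-V/def2-TZVP//B3LYP-D3(BJ)/def2-SVP in the gas phase, in electronic energy, above the separated molecules.

Is that the whole answer? Change the starting point, and the same saddle point carries a barrier of 27.7 kcal/mol at ωB97M-V/def2-TZVP//B3LYP-D3(BJ)/def2-SVP in the gas phase, in electronic energy, above the complex of the two partners. How far apart do the two zeros lie? Counted from the complex of the two partners the barrier in electronic energy at B3LYP-D3(BJ)/def2-SVP in the gas phase is 8.7 kcal/mol higher than counted from the separated molecules. One caution: in a basis of this size each partner borrows the other's basis functions once the two are close, which lowers the complex and the transition state by a few kcal/mol against the separated molecules (basis-set superposition).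

Keep that remark with that pair of numbers, and leave the starting point alone now. Hold the geometries still and swap the method for the energy. What happens to the count? The barrier in electronic energy above the separated molecules in the gas phase, always with the saddle point and the minima on both sides as optimised at B3LYP-D3(BJ)/def2-SVP, comes to 15.8 kcal/mol at B3LYP-D3(BJ)/def2-SVP, 23.1 kcal/mol at B3LYP-D3(BJ)/def2-TZVP, 22.9 kcal/mol at ωB97X-D/6-311+G(d,p) and 23.2 kcal/mol at ωB97M-V/def2-TZVP. How big is the move away from the level of the geometries? Going from B3LYP-D3(BJ)/def2-SVP to B3LYP-D3(BJ)/def2-TZVP//B3LYP-D3(BJ)/def2-SVP, in electronic energy in the gas phase, raises the barrier, counted from the separated molecules, by 7.3 kcal/mol. And with the other functional and basis set? Going from B3LYP-D3(BJ)/def2-SVP to ωB97X-D/6-311+G(d,p)//B3LYP-D3(BJ)/def2-SVP, in electronic energy in the gas phase, raises the barrier, counted from the separated molecules, by 7.1 kcal/mol.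

Where does the path end? The step shows a -20.7 kcal/mol reaction energy at ωB97M-V/def2-TZVP//B3LYP-D3(BJ)/def2-SVP in the gas phase, in electronic energy, between the minima at the two ends of the path. The computed path also has a -17.1 kcal/mol reaction energy at B3LYP-D3(BJ)/def2-SVP in the gas phase, in electronic energy, between the minima at the two ends of the path.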